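`[H]/N=[C:4](\[C:5](N)=[C:3](C)C)[NH2:1]`

One bond has to be made: C3-N1 forms, and as drawn no bond breaks. The step is `[H]/N=[C:4](\[C:5](N)=[C:3](C)C)[NH2:1]>>[H]/N=[C:4]1\[C-:5](N)[C:3](C)(C)[NH2+:1]1`.

What does the reactant offer? In `[H]/N=[C:4](\[C:5](N)=[C:3](C)C)[NH2:1]` the amino nitrogen N1 is attached to C4, the carbon that also carries the imine nitrogen. C4 is joined to C5, which bears an amino group of its own, and C5 is doubly bonded to C3, the carbon with the two methyl groups. N1 and C3 are thus the two ends of a chain of four atoms.

What does the closure leave? In `[H]/N=[C:4]1\[C-:5](N)[C:3](C)(C)[NH2+:1]1` N1 is bonded to both C4 and C3, keeps its two hydrogens and carries a formal positive charge. C5-C3 drops to a single bond, and C5 is drawn with a formal negative charge. The product holds a ring of four atoms, and the reacting atoms N1, C4, C5 and C3 also form a ring of four atoms at the saddle point.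

Where do the geometries come from? The saddle point and the minima on both sides of it were optimised at B3LYP-D3(BJ)/def2-SVP in the gas phase; the other levels are single points on these structures.

How are the energies counted? Throughout, barriers are counted from the minimum at the reactant end of the path; unless something else is named they are given in electronic energy, in the gas phase, at B3LYP-D3(BJ)/def2-SVP.

How high is the climb at the level of the geometries? The calculation gives a 63.7 kcal/mol barrier in electronic energy above the minimum at the reactant end of the path at B3LYP-D3(BJ)/def2-SVP in the gas phase. For the energy between the two ends it gives a reaction energy of 52.1 kcal/mol in electronic energy between the minima at the two ends of the path at B3LYP-D3(BJ)/def2-SVP in the gas phase.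

What remains when the dispersion term is left out? The calculation then gives a 63.6 kcal/mol barrier in electronic energy above the minimum at the reactant end of the path at B3LYP/def2-SVP//B3LYP-D3(BJ)/def2-SVP in the gas phase, with a reaction energy of 52.0 kcal/mol in electronic energy between the minima at the two ends of the path at B3LYP/def2-SVP//B3LYP-D3(BJ)/def2-SVP in the gas phase. Set against each other, at B3LYP-D3(BJ)/def2-SVP, in electronic energy, the D3(BJ) dispersion term moves the barrier, counted from the minimum at the reactant end of the path, by 0.1 kcal/mol, which counts as about the same.

What does the third level give for the same step? Here the calculation yields a 65.4 kcal/mol barrier in electronic energy above the minimum at the reactant end of the path at M06-2X/def2-TZVP//B3LYP-D3(BJ)/def2-SVP in the gas phase, and beside it stands a reaction energy of 50.3 kcal/mol in electronic energy between the minima at the two ends of the path at M06-2X/def2-TZVP//B3LYP-D3(BJ)/def2-SVP in the gas phase.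

Which way does the barrier move against the level of the geometries? By the calculation, in electronic energy in the gas phase, the change from B3LYP-D3(BJ)/def2-SVP to M06-2X/def2-TZVP//B3LYP-D3(BJ)/def2-SVP raises the barrier, counted from the minimum at the reactant end of the path, by 1.7 kcal/mol.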